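The forecaster saw the two drawn structures, the list of bonds that change, and the level and medium of the calculation. It saw no geometry of the saddle point, no bond order and no energy. The reactant is `[H]/N=[C:4]1\[NH:2][C:1]12C(=O)N[C:3]2=O`. In it C1 is a spiro carbon shared by a three-membered ring, made of C1, N2 and C4, and a four-membered ring that holds two carbonyl carbons and a nitrogen between them; C3 is one of these carbonyl carbons, and C4 bears an exocyclic imine. The product is `[H]/N=[c:4]1\[c:3](=O)[nH]c(=O)\[c:1]1=[N:2]\[H]`, a single five-membered ring. Between the two drawings C3-C4 forms, C3-C1 breaks and C4-N2 breaks, and N2, a ring nitrogen in the reactant, is drawn in the product as an exocyclic imine nitrogen on C1. The reacting atoms C1, N2, C3 and C4 make up a ring of four atoms at the transition state.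

From these drawings the forecaster reasoned that the step is an acyl shift joined to the opening of the three-membered ring. It reasoned that an acyl carbon should migrate readily, because its carbonyl group could bridge and support the partly bonded carbon. The forecaster argued that both small rings store energy and that the conjugated five-membered product should lie well below the reactant. The forecaster inferred that the transition state would therefore be early, with the two breaking bonds stretched only moderately. On the barrier the forecaster thought that the release of ring energy would begin at once, and it reasoned that the need to break two sigma bonds at a time should keep the value from being very small. Of the two breaking bonds, C3-C1 was expected to be the more stretched, and the forecaster pictured C4-N2 as coming behind the carbon shift and thus stretched less.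

The geometry comes before the energies. The saddle point shows lengths of 2.29 Å for C3-C4 and 1.89 Å for C3-C1 and 2.50 Å for C4-N2 at the transition state. How these lengths translate into bonding needs a convention: bond orders are Wiberg bond orders in the IAO basis and charges are IAO charges, at B3LYP-D3(BJ)/def2-SVP on the data set's geometries. The calculation gives a C3-C1 bond order of 0.42 at the transition state and a C4-N2 bond order of 0.27, beside a C3-C4 bond order of 0.19. The bond from C1 to the departing nitrogen has a C1-N2 bond order of 1.60. On how far each of the three has come: C3-C4 stands at 20% of its change in bond order, C3-C1 stands at 54% of its change in bond order, and C4-N2 stands at 79% of its change in bond order. For the three as a group, the three forming and breaking bonds have made 51% of their change in bond order on average.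

For the energies a convention is needed as well: the level is B3LYP-D3/TZVP in the gas phase and the energies are given in electronic energy, unless something else is named; a barrier is counted from the reactant as the data set optimised it on its own. Bond orders and charges are ours, at B3LYP-D3(BJ)/def2-SVP on the geometries of the RGD1 data set; the energies are that set's own, at B3LYP-D3/TZVP; the set assigned the saddle point to this reaction with a trained classifier, and it reports no path followed from it at a DFT level. What is established, then, is a saddle point with an assignment of that kind. The calculation gives a barrier in electronic energy at B3LYP-D3/TZVP in the gas phase (above the reactant as the data set optimised it on its own) that comes to 46.0 kcal/mol. For the two sides it gives a -42.7 kcal/mol reaction energy in electronic energy at B3LYP-D3/TZVP in the gas phase (between the molecules of the two sides, each as the data set optimised it on its own). The way back has a reverse barrier of 88.6 kcal/mol in electronic energy at B3LYP-D3/TZVP in the gas phase (above the product as the data set optimised it on its own).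

The verdicts can now be taken item by item. On the height of the barrier: the blind forecast of 22.0 kcal/mol for the barrier in electronic energy at B3LYP-D3/TZVP in the gas phase (above the reactant as the data set optimised it on its own) was 24.0 kcal/mol too low. On the character of the saddle point: the blind forecast that the transition state would be early does not hold: this is a central transition state. On the bond between the spiro carbon and the acyl carbon: the blind forecast of 2.05 Å for C3-C1 at the transition state was 0.16 Å too long. On the bond of the three-membered ring: the forecast of 1.80 Å for C4-N2 was 0.70 Å too short.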